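Let us put on the board what the forecaster could see, and what it could not see. It had the drawn reactant `C[NH:2][CH2:6][N:1](C)[CH:3]=O`, the two drawn products `C=NC` and `CNC=O`, and the list of bonds that change. It had no geometry and no energy from the calculation.

We read the drawing ourselves. The methylene carbon C6 sits between two nitrogens, N1 and N2. N1 also carries a methyl group and the formyl carbon C3. N2 carries a methyl group and a hydrogen. In the step, N2-C3 forms, N1-C3 breaks, C6-N2 breaks, and C6-N1 rises to a double bond. The reacting atoms N2, C6, N1 and C3 close a ring of four atoms at the transition state.

Now the forecaster's line of thought. The forecaster pictured the lone pair on N2 attacking the formyl carbon. It reasoned that the lone pair on N1 would push toward C6 and expel N2. The forecaster thought that the carbonyl oxygen would take up electron density during the attack. The forecaster pictured C3 in a tetrahedral-like arrangement, with one nitrogen entering and one leaving. To the forecaster the methyl groups should help the developing iminium character but should leave the essentials unchanged. The forecaster reasoned that a small cyclic arrangement with two partly broken sigma bonds, with no catalyst and no solvent to help, would make the step costly. For the position of the saddle point, the forecaster argued that a sigma bond would be traded for a pi bond while one amide bond would be kept. It reasoned that the step should therefore be close to thermoneutral or slightly uphill, so the saddle point should lie near the middle of the path. The forecaster expected C6-N2 to be stretched beyond a normal single bond. It thought that N1-C3 would be less stretched, since C3 should still be partly bound to both nitrogens.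

We turn to the calculation, geometry to begin with. The amide bond starts with N1-C3 measuring 1.37 Å at the reactant end of the path, and the optimised saddle point has N1-C3 measuring 1.89 Å at the transition state. The forecast of 1.75 Å for N1-C3 came out 0.14 Å too short, which counts as a hit. The aminal bond comes next: we find C6-N2 measuring 1.44 Å at the reactant end of the path, and then C6-N2 measuring 1.87 Å at the transition state. For this bond, the forecast of 2.05 Å for C6-N2 came out 0.18 Å too long. The guess that N1-C3 would be less stretched than C6-N2 did not hold. The new bond shows N2-C3 measuring 1.58 Å, against N2-C3 measuring 1.36 Å at the product end of the path.

How far have the bonds come? A word on definitions: bond orders are Wiberg bond orders in the IAO basis and charges are IAO charges, at B3LYP-D3(BJ)/def2-SVP. With that settled, N2-C3 has made 63% of its change in bond order at the transition state, and N1-C3 has made 64% of its change in bond order. For the third bond, C6-N2 has made 52% of its change in bond order. Across the set, the three forming and breaking bonds have made 60% of their change in bond order on average. The bond between C6 and N1 has a bond order of 1.39 for C6-N1. The vibrational analysis gives a single imaginary frequency of 584i cm-1. Where on the path does that put the saddle point? The blind forecast that the transition state would be central holds: the transition state is central.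

What remains is the height. Our convention for energies: barriers are counted from the minimum at the reactant end of the path; unless something else is named they are given in electronic energy, in the gas phase, at ωB97M-V/def2-TZVP//B3LYP-D3(BJ)/def2-SVP. The two ends of the path are separated by a 12.5 kcal/mol reaction energy in electronic energy between the minima at the two ends of the path at ωB97M-V/def2-TZVP//B3LYP-D3(BJ)/def2-SVP in the gas phase. At this level and between these minima, the step is further uphill than the forecaster expected. The climb to the four-membered saddle point comes out as a barrier of 61.6 kcal/mol in electronic energy above the minimum at the reactant end of the path at ωB97M-V/def2-TZVP//B3LYP-D3(BJ)/def2-SVP in the gas phase. On the height, the blind forecast of 34.0 kcal/mol for the barrier in electronic energy above the minimum at the reactant end of the path at ωB97M-V/def2-TZVP//B3LYP-D3(BJ)/def2-SVP in the gas phase came out 27.6 kcal/mol too low.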